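Notes to self on this one: the bonds to track in `N#C[C:4]1(C#N)[CH2:7][N:1]1c1ccc(C(F)F)cc1>>N#C[C-:4](C#N)[N+:1](c1ccc(C(F)F)cc1)=[CH2:7]` are C4-C7, which breaks, and N1-C7, which rises to a double bond. As drawn, from left to right, this step is a ring opening of an aziridine to an azomethine ylide. No new bond forms as drawn.

Reading the left side: the reactant has a three-membered ring. C4 carries both cyano groups, C7 is the methylene end, and N1 carries the aryl ring with its difluoromethyl group. Reading the right side: the ring is gone, C7 is a methylene end double-bonded to N1, N1 has a formal plus charge, and C4 has a formal minus charge and keeps both cyano groups. C4 and C7 now connect only through N1. One molecule goes in and one comes out, so no second partner enters the count.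

What I want pinned down for later is what "the barrier" means for this one saddle point. How high is it? From which minimum is it counted? And how far does the number move when the same geometries go to other levels?

Fix the convention now: energies are given in electronic energy at ωB97M-V/def2-TZVP//B3LYP-D3(BJ)/def2-SVP in the gas phase, unless something else is named, and a barrier is counted from the reactant at its lowest located minimum. For this step, the calculation arrives at a 32.9 kcal/mol barrier in electronic energy above the reactant at its lowest located minimum at ωB97M-V/def2-TZVP//B3LYP-D3(BJ)/def2-SVP in the gas phase.

A second starting point belongs in these notes. Counting from it, the path comes out with a 32.9 kcal/mol barrier in electronic energy above the minimum at the reactant end of the path at ωB97M-V/def2-TZVP//B3LYP-D3(BJ)/def2-SVP in the gas phase.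

Next question: what do other levels make of the same saddle point? Side by side, the barrier in electronic energy above the reactant at its lowest located minimum in the gas phase, always with the saddle point and the minima on both sides as optimised at B3LYP-D3(BJ)/def2-SVP, comes to 24.7 kcal/mol at B3LYP-D3(BJ)/def2-SVP, 33.6 kcal/mol at M06-2X/6-31G(d), 28.4 kcal/mol at PBE0-D3(BJ)/def2-SVP, 31.3 kcal/mol at ωB97X-D/def2-TZVP and 32.9 kcal/mol at ωB97M-V/def2-TZVP. Each shift is worth writing down on its own, against the level that made the geometries. Set against B3LYP-D3(BJ)/def2-SVP, M06-2X/6-31G(d)//B3LYP-D3(BJ)/def2-SVP raises the barrier, counted from the reactant at its lowest located minimum, by 8.8 kcal/mol, both in electronic energy in the gas phase. Next on my list, set against B3LYP-D3(BJ)/def2-SVP, PBE0-D3(BJ)/def2-SVP//B3LYP-D3(BJ)/def2-SVP raises the barrier, counted from the reactant at its lowest located minimum, by 3.6 kcal/mol, both in electronic energy in the gas phase. And for the third one, set against B3LYP-D3(BJ)/def2-SVP, ωB97X-D/def2-TZVP//B3LYP-D3(BJ)/def2-SVP raises the barrier, counted from the reactant at its lowest located minimum, by 6.6 kcal/mol, both in electronic energy in the gas phase.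

Last thing: where does the step lead? The step has a reaction energy in electronic energy between the minima at the two ends of the path at B3LYP-D3(BJ)/def2-SVP in the gas phase that comes to -0.3 kcal/mol. It also shows a reaction energy in electronic energy between the minima at the two ends of the path at ωB97M-V/def2-TZVP//B3LYP-D3(BJ)/def2-SVP in the gas phase that comes to 7.9 kcal/mol.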